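`O=[CH:6][CH2:3][CH2:11][CH2:8][OH:4]>>[CH2:3]=[CH2:11].O=[CH2:6].[O:4]=[CH2:8]` is the first reaction of the case discussed here, and `C[C@@H:1]1OC(=O)[NH:7][CH2:10]1>>C[CH2:1]OC(=O)[NH+:7]=[CH-:10]` is the second reaction. Do the two barriers keep their order and their distance from each other on the way from electronic energy to free energy?

The reactant of the first reaction, `O=[CH:6][CH2:3][CH2:11][CH2:8][OH:4]`, is an open chain of four carbon atoms with an aldehyde group at one end and a hydroxyl group at the other. The aldehyde carbon is C6. The three methylene carbons C3, C11 and C8 run from it in this order to the hydroxyl oxygen O4, which bears H4. The hydrogen H4 passes from oxygen to the aldehyde carbon: O4-H4 breaks and C6-H4 forms. The chain is cut in two places: C3-C6 breaks and C8-C11 breaks. What remains is reordered: O4-C8 rises to a double bond and C11-C3 rises to a double bond. C3 and C11 end as ethene, `C=C`. C6, with its carbonyl oxygen and the former H4, ends as one molecule of formaldehyde, `O=[CH2:6]`, and O4 and C8 end as a second molecule of formaldehyde, `[O:4]=[CH2:8]`. At the transition state the reacting atoms form a ring of six atoms.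

The reactant of the second reaction, `C[C@H:1]1[CH2:10][NH:7]C(=O)O1`, is a ring of five atoms, a cyclic carbamate. C1 bears a methyl group and the ring oxygen. C10 is the ring methylene carbon between C1 and N7, and H10 is one of its two hydrogens. N7 bears a hydrogen of its own and is bonded to the carbonyl carbon. H10 moves from C10 to its neighbour C1: C10-H10 breaks and C1-H10 forms. C1-C10 breaks, and the ring opens. C10-N7 rises to a double bond. The product, `[CH-:10]=[NH+:7]C(=O)O[CH2:1]C`, is an open chain. In it C1 has become the methylene carbon of an ethyl ester group, and the stereocentre drawn at C1 is gone. N7 carries a formal positive charge, and C10, left with a single hydrogen, carries a formal negative one. At the transition state three of the four named atoms form a ring, and a bond that changes lies outside it.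

Read side by side, the drawings show several common features. Each reaction begins with a single neutral molecule that holds a carbonyl group. In each a hydrogen ends on a carbon atom, in each a bond between two carbon atoms is given up, and in each a single bond to a heteroatom is drawn double at the end. The drawings also show many points of contrast. The hydrogen leaves an oxygen in one case and a carbon in the other. One reactant is a chain and the other a ring. Nitrogen appears in the second reaction alone, and so do formal charges in the product. The products of the first reaction are closed-shell molecules drawn with no charge at all. The drawings say nothing on how far any bond has changed at either saddle point, and that matter is left aside here. Of the features that such a comparison looks at, the first reaction turns one molecule into three, the second reaction one into one; in both a hydrogen is among the atoms whose bonds form or break.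

The level is ωB97M-V/def2-TZVP on geometries from B3LYP-D3(BJ)/def2-SVP in the gas phase throughout; each barrier is counted from the minimum at the reactant end of the path. Zero-point and thermal terms come from the frequencies at B3LYP-D3(BJ)/def2-SVP, at 298.15 K. For the first reaction, in kcal/mol: 98.0 in electronic energy, 91.6 with zero-point energy, 91.9 as an enthalpy, 91.3 as a free energy (harmonic, 1 atm), 91.4 as a free energy (low modes after Grimme, 1 M). The second reaction's barrier in kcal/mol: electronic energy 93.1; with zero-point energy 88.6; enthalpy 88.8; free energy (harmonic, 1 atm) 88.3; free energy (low modes after Grimme, 1 M) 88.4.

On the zero-point term, the calculation finds that zero-point energy shifts the first reaction's barrier by -6.4 kcal/mol and the second reaction's by -4.5 kcal/mol; 1.9 kcal/mol lies between the two steps, and the lower one is the first reaction's. Next comes the passage to the free energy, where, as computed, from enthalpy to free energy (harmonic, 1 atm) the first reaction's barrier shifts by -0.6 kcal/mol and the second's by -0.5 kcal/mol: the two steps are about the same. How do the two zero-point steps stand among other computed reactions of their own kinds? Among the 1,588 computed reactions in which one molecule ends as more the zero-point step has a median of -4.2 kcal/mol and its first and last tenth at -6.1 kcal/mol and -2.3 kcal/mol: the first reaction's, -6.4 kcal/mol, lies below the first. The second reaction's zero-point step, -4.5 kcal/mol, lies below the first tenth of the 5,363 computed reactions in which one molecule stays one: median -2.2 kcal/mol, first and last tenth -3.9 kcal/mol and -0.9 kcal/mol. The fifth kind of energy also moves the standard state. A move of the standard state from 1 atm to 1 M changes neither free-energy barrier: one species goes in and one saddle point comes out in each reaction. The opening question can now be taken up: in the calculation, in electronic energy the first reaction's barrier is the higher by 4.9 kcal/mol, in free energy (low modes after Grimme, 1 M) by 3.0 kcal/mol: the gap has shrunk by 1.9 kcal/mol. Set beside other computed pairs, as in 73 of 100 pairs of this kind, the reaction whose molecule ends as more has the lower zero-point step.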